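`[CH:4]#[N+:9][NH-:8].CCO[C:7]1=[CH:3]CCC1`

The ethoxy group sits right on C7 in `CCO[C:7]1=[CH:3]CCC1`, and C3, the other alkene carbon, carries one hydrogen; each also has a ring carbon as a neighbour. In `[CH:4]#[N+:9][NH-:8]` the end carbon C4 carries one hydrogen, N9 in the middle has the formal plus charge, and the end nitrogen N8 has one hydrogen and the formal minus charge. The whole step as drawn: `[CH:4]#[N+:9][NH-:8].CCO[C:7]1=[CH:3]CCC1>>CCO[C@@:7]12CCC[C@@H:3]1[NH:8][N:9]=[CH:4]2`. Two bonds form, C4-C7 and N8-C3, while C7-C3 drops to a single bond and C4-N9 drops from a triple to a double bond. The product has a new five-membered ring of C4, N9, N8, C3 and C7, fused to the original five-membered ring, and C7 now has four non-hydrogen neighbours.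

As drawn, from left to right, this step is a 1,3-dipolar cycloaddition of a nitrile imine to an alkene.

From the structures alone, the forecaster reasoned that joining C4 to C7 and N8 to C3 is the electronically mismatched orientation. It expected the quaternary carbon built at C7 to add to that cost. The forecaster judged that the donor character of the ethoxy group would partly offset the mismatch. For the overall energy, the forecaster reasoned that turning two pi bonds into two sigma bonds should be downhill. It also expected the fused bicycle, the quaternary centre and the ethoxy group's lost conjugation with the alkene to trim that gain.

Now the convention: here the level is ωB97M-V/def2-TZVP//B3LYP-D3(BJ)/def2-SVP in the gas phase, energies are told in electronic energy and a barrier is measured from the separated molecules, save where something else is named. The calculation finds a 12.4 kcal/mol barrier in electronic energy above the separated molecules at ωB97M-V/def2-TZVP//B3LYP-D3(BJ)/def2-SVP in the gas phase. As to the climb, the blind forecast of 13.0 kcal/mol for the barrier in electronic energy above the separated molecules at ωB97M-V/def2-TZVP//B3LYP-D3(BJ)/def2-SVP in the gas phase came out 0.6 kcal/mol too high, which counts as a hit.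

Next, the kinds of energy, one at a time. With zero-point energy included, the count stands at a 13.5 kcal/mol barrier in electronic energy with zero-point energy above the separated molecules at ωB97M-V/def2-TZVP//B3LYP-D3(BJ)/def2-SVP in the gas phase. Enthalpy comes out as a 12.8 kcal/mol barrier in enthalpy above the separated molecules at ωB97M-V/def2-TZVP//B3LYP-D3(BJ)/def2-SVP in the gas phase.

The free energy of activation is the free-energy difference between the saddle point and the starting species in a chosen standard state, the quantity that enters a rate constant.

The harmonic treatment yields a 25.3 kcal/mol barrier in free energy (harmonic, 1 atm) above the separated molecules at ωB97M-V/def2-TZVP//B3LYP-D3(BJ)/def2-SVP in the gas phase. Treating the low modes after Grimme yields a 25.6 kcal/mol barrier in free energy (low modes after Grimme, 1 atm) above the separated molecules at ωB97M-V/def2-TZVP//B3LYP-D3(BJ)/def2-SVP in the gas phase. Changing the standard state, the harmonic treatment has a 23.4 kcal/mol barrier in free energy (harmonic, 1 M) above the separated molecules at ωB97M-V/def2-TZVP//B3LYP-D3(BJ)/def2-SVP in the gas phase. The Grimme treatment in that state has a 23.7 kcal/mol barrier in free energy (low modes after Grimme, 1 M) above the separated molecules at ωB97M-V/def2-TZVP//B3LYP-D3(BJ)/def2-SVP in the gas phase.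

All of that counts from the separated molecules. The other starting point is the complex of the two partners, the minimum at the reactant end of the path. How far apart do the two zeros lie? Counted from the complex of the two partners the barrier in electronic energy at B3LYP-D3(BJ)/def2-SVP in the gas phase is 7.1 kcal/mol higher than counted from the separated molecules. One caution: in a basis of this size each partner borrows the other's basis functions once the two are close, which lowers the complex and the transition state by a few kcal/mol against the separated molecules (basis-set superposition).

Now the barriers from the complex itself. Here the calculation has a 17.2 kcal/mol barrier in electronic energy above the complex of the two partners at ωB97M-V/def2-TZVP//B3LYP-D3(BJ)/def2-SVP in the gas phase. Its free-energy counterpart is a 19.8 kcal/mol barrier in free energy (harmonic, 1 M) above the complex of the two partners at ωB97M-V/def2-TZVP//B3LYP-D3(BJ)/def2-SVP in the gas phase.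

Last, where the step leads. The step shows a -60.1 kcal/mol reaction energy in electronic energy between the minima at the two ends of the path at ωB97M-V/def2-TZVP//B3LYP-D3(BJ)/def2-SVP in the gas phase. The path also carries a -52.3 kcal/mol reaction energy in electronic energy between the minima at the two ends of the path at B3LYP-D3(BJ)/def2-SVP in the gas phase. The step has a -64.9 kcal/mol reaction energy in electronic energy between the separate, relaxed molecules of the two sides at ωB97M-V/def2-TZVP//B3LYP-D3(BJ)/def2-SVP in the gas phase. The blind forecast of -48.0 kcal/mol for the reaction energy in electronic energy between the separate, relaxed molecules of the two sides at ωB97M-V/def2-TZVP//B3LYP-D3(BJ)/def2-SVP in the gas phase came out 16.9 kcal/mol too high.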